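Let us put the two structures on the board, `[CH2:8]=[CH:9][N:1](C)[C:3](N)=O` on the left and `C/[N:1]=[CH:9]\[CH2:8][C:3](N)=O` on the right, and start where the forecaster started. The forecaster thought at once of a shift of the carbamoyl group from nitrogen to carbon. Reading the drawings ourselves, C3 is bonded to N1 in the reactant and to the terminal vinyl carbon C8 in the product. N1-C3 breaks and C3-C8 forms. In the drawn structures N1-C9 rises to a double bond and C9-C8 drops to a single bond. Nothing is added and nothing leaves, and the reacting atoms N1, C9, C8 and C3 close a ring of four atoms at the transition state.

Now the reasoning toward the barrier. The forecaster reasoned that the carbonyl group on the migrating carbon would ease the migration compared with that of an alkyl group. It thought that the bond from the urea nitrogen to C3 would nevertheless be costly to break, and that drawing C3 across a four-centre arrangement would cost still more. The forecaster assumed that the amino group on C3 and the developing imine would temper that cost somewhat. On the look of the transition state, the forecaster judged that reactant and product should lie close in energy, so that the saddle point should sit near the middle of the path. For the lengths, it reasoned that both bonds would be stretched, and that the forming carbon-carbon contact should be the longer of the two, since it thought carbon-carbon contacts would be longer than nitrogen-carbon ones at like progress.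

We turn to the calculation, geometry before energy. At its start we have N1-C3 at 1.41 Å at the reactant end of the path. The optimised saddle point, which has a single imaginary frequency of 415i cm-1, shows N1-C3 at 2.19 Å at the transition state. The forecast of 1.95 Å for N1-C3 is 0.24 Å shorter than the calculated value. The other arm of the ring is the new bond, and here the structure has C3-C8 at 2.27 Å. On this distance, the forecast of 2.05 Å for C3-C8 is 0.22 Å shorter than the calculated value.

Next we ask how far each bond has come, and for that we need a convention: charges are IAO charges and bond orders are Wiberg bond orders in the IAO basis, at B3LYP-D3(BJ)/def2-SVP. By that count, N1-C3 has covered 84% of the way to its product bond order at the transition state, while C3-C8 has covered 22% of the way to its product bond order. Across the pair, the two forming and breaking bonds have made 53% of their change in bond order on average. As to where the saddle point lies on the path, the blind forecast that the transition state would be central holds: the transition state is central.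

That leaves the energies, and a word on how we quote them: energies are given in electronic energy at M06-2X/def2-TZVP//B3LYP-D3(BJ)/def2-SVP in the gas phase, unless something else is named, and a barrier is counted from the minimum at the reactant end of the path. Between the two ends, we find a reaction energy in electronic energy between the minima at the two ends of the path at M06-2X/def2-TZVP//B3LYP-D3(BJ)/def2-SVP in the gas phase that comes to 7.0 kcal/mol. At this level the step is more uphill than the forecaster expected in judging reactant and product close in energy. For the climb to the four-membered ring the computation returns a barrier of 85.4 kcal/mol in electronic energy above the minimum at the reactant end of the path at M06-2X/def2-TZVP//B3LYP-D3(BJ)/def2-SVP in the gas phase. Set against this number, the blind forecast of 38.0 kcal/mol for the barrier in electronic energy above the minimum at the reactant end of the path at M06-2X/def2-TZVP//B3LYP-D3(BJ)/def2-SVP in the gas phase lies 47.4 kcal/mol under the calculated value.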